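`C[C@@H]1C(C)(C)[CH2:5][O:7]1`

Three bonds are at stake at one carbon. C5-H5a breaks, C5-H5b breaks, and H5a-H5b forms, so that the two hydrogen atoms of the ring methylene group leave as one molecule of dihydrogen.

The starting molecule is `C[C@@H]1C(C)(C)[CH2:5][O:7]1`, a ring of four atoms in which C5 is bonded to O7 on one side and to the carbon with two methyl groups on the other. The products are `C[C@@H]1C(C)(C)[C-:5]=[O+:7]1` and `[H][H]`. In the ring product C5 bears no hydrogen at all and carries a formal negative charge, while O7 carries a formal positive charge. O7-C5, drawn single in the reactant, rises to a double bond in the product. The whole change reads `C[C@@H]1C(C)(C)[CH2:5][O:7]1>>C[C@@H]1C(C)(C)[C-:5]=[O+:7]1.[H][H]`.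

The reacting atoms C5, H5a and H5b make up a ring of three atoms at the transition state. What is open? Where on the path does the transition state lie, how high is it, and do the three bonds change in one go or in separate stages?

Two conventions are needed for what comes next. For the energies, barriers are counted from the minimum at the reactant end of the path; unless something else is named they are given in electronic energy, in the gas phase, at B3LYP-D3(BJ)/def2-SVP. For the bonds, the bond orders are of Wiberg's kind, in the IAO basis.

The question of stages is taken up now. The calculation finds that along the path the bonds change in one stage.

Where does the top of the path lie? According to the calculation, the transition state lies at 38% of the stretch of the path in which the bonds change. By the calculation's own measure, judged by how far the bond changes have come, the transition state is central.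

What do the three atoms look like at that top? The thing to look at is the distance between the two hydrogen atoms, and beside it the distance of each of them from C5. The calculation finds that at 38% of the stretch of the path in which the bonds change the electronic energy at B3LYP-D3(BJ)/def2-SVP in the gas phase is 86.9 kcal/mol above the minimum at the reactant end of the path, with H5a-H5b at 0.98 Å (bond order 0.36), C5-H5a at 1.25 Å (0.59), C5-H5b at 1.86 Å (0.50).

How do the bond of H5a to carbon and its bond to the other hydrogen compare there? The calculation finds that C5-H5a and H5a-H5b are about equally far along at the transition state.

How high is the barrier, then? The path's own level yields a barrier of 86.9 kcal/mol in electronic energy above the minimum at the reactant end of the path at B3LYP-D3(BJ)/def2-SVP in the gas phase. A second level, applied to the same geometries, yields a barrier of 90.6 kcal/mol in electronic energy above the minimum at the reactant end of the path at ωB97M-V/def2-TZVP//B3LYP-D3(BJ)/def2-SVP in the gas phase.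

What remains is the product end of the stretch. There the question is whether the two hydrogen atoms already stand at the distance of a hydrogen molecule, how far each has moved from C5, and where the energy stands on the other side of the top. The calculation finds that at 96% of the stretch of the path in which the bonds change the electronic energy at B3LYP-D3(BJ)/def2-SVP in the gas phase is 77.0 kcal/mol above the minimum at the reactant end of the path, with H5a-H5b at 0.77 Å (bond order 0.92), C5-H5a at 2.02 Å (0.08), C5-H5b at 2.65 Å (0.06).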